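Begin with what the forecaster could see, and what it could not. It could see the structures, the bonds that change, the level and the medium. It could see no number from the calculation. You can share that view, so look at the step as drawn: `[BH3-:9][NH3+:6].COC[C:4](c1ncco1)=[O:3]>>[BH2:9][NH2:6].COC[C@@H:4](c1ncco1)[OH:3]`.

The step drawn here, read from left to right, is a transfer of two hydrogens from an amine borane to a carbonyl group.

Partner A is `[BH3-:9][NH3+:6]`, which bears H6, N6, H9 and B9, and partner B is `COC[C:4](=[O:3])c1ncco1`, which bears O3 and C4.

Now read the drawing with me. What changes? Two bonds form, H6-O3 and H9-C4, and two break, H6-N6 and B9-H9. Partner B has a five-membered ring with one oxygen and one nitrogen in it. C4 bears that ring and a methoxymethyl group.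

What would you make of this with no computer at hand? The forecaster expected H9 to travel to C4 as a hydride and H6 to travel to O3 as a proton. It reasoned that the ring should withdraw electron density and make C4 a readier target. It thought the methoxymethyl group should add a mild pull of its own. The forecaster concluded that the barrier should sit somewhat below that of an ordinary ketone. It argued that the cost of aligning the atoms should keep the barrier above a trivial value.

And the transition state, how would it look? The forecaster expected a stretched B9-H9 and a still long H9-C4. It assumed that neither bond would be close to complete or close to gone. It expected the proton to be roughly at its midpoint. The forecaster concluded that the transition state would be central.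

Now turn to the calculation. For the energies, unless something else is named, an energy here is an electronic energy at ωB97M-V/def2-TZVP on geometries from B3LYP-D3(BJ)/def2-SVP in the gas phase, and a barrier is counted from the complex of the two partners. How high is the climb? The calculation comes to a barrier of 12.8 kcal/mol in electronic energy above the complex of the two partners at ωB97M-V/def2-TZVP//B3LYP-D3(BJ)/def2-SVP in the gas phase.

The blind forecast of 22.0 kcal/mol for the barrier in electronic energy above the complex of the two partners at ωB97M-V/def2-TZVP//B3LYP-D3(BJ)/def2-SVP in the gas phase lies 9.2 kcal/mol over the calculated value.

Over the whole step you get a reaction energy of -23.7 kcal/mol in electronic energy between the minima at the two ends of the path at ωB97M-V/def2-TZVP//B3LYP-D3(BJ)/def2-SVP in the gas phase.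

What does it cost the two partners to reach the top? The electronic distortion energy of partner A at B3LYP-D3(BJ)/def2-SVP in the gas phase, 19.9 kcal/mol, is smaller than that of partner B, 21.3 kcal/mol. Their pull on each other enters as an electronic interaction energy of -41.2 kcal/mol between the two distorted partners at the transition state at B3LYP-D3(BJ)/def2-SVP in the gas phase.

Next, the shape of the path. The path runs in one stage, and its saddle point has a single imaginary frequency of 589i cm-1.

Now take the bonds one at a time, beginning with the hydrogen that arrives at carbon. The path ends with H9-C4 at 1.10 Å at the product end of the path. The optimised structure has H9-C4 at 1.35 Å at the transition state.

The forecast of 1.50 Å for H9-C4 is 0.15 Å longer than the calculated value.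

Go to the other side of that same hydrogen. The path opens with B9-H9 at 1.23 Å at the reactant end of the path, and the computed structure then has B9-H9 at 1.39 Å at the transition state.

The forecast of 1.35 Å for B9-H9 is 0.04 Å shorter than the calculated value and counts as a hit.

What about the other hydrogen? H6 begins with H6-N6 at 1.02 Å at the reactant end of the path and ends with H6-O3 at 0.97 Å at the product end of the path. Between those two ends lies a structure with H6-N6 at 1.13 Å at the transition state and H6-O3 at 1.41 Å.

Lengths are one measure, and you will want two others. For those, by bond order is meant the Wiberg bond order in the IAO basis, by charge the IAO charge, at B3LYP-D3(BJ)/def2-SVP.

Where has the charge gone by then? Partner A has given up 0.33 e of charge at the transition state, and partner B has taken up 0.33 e of charge at the transition state. You can follow it on single atoms as well. B9 shows a charge of -0.35 e on B9 at the reactant end of the path and then a charge of -0.13 e on B9 at the transition state. Across the gap, O3 shows a charge of -0.40 e on O3 at the reactant end of the path and then a charge of -0.55 e on O3 at the transition state.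

How far have the four bonds come? Take the pair around H9 now: H9-C4 has made 48% of its change in bond order, and B9-H9 has made 52% of its change in bond order. Then take the pair around H6: H6-O3 has made 31% of its change in bond order, and H6-N6 has made 31% of its change in bond order. Along the path H6-O3 and H6-N6 change together. Across all four, on average the four forming and breaking bonds stand at 41% of their change in bond order at the transition state, with a synchronicity of 0.85 at the transition state.

As to the look of the saddle point, the blind forecast that the transition state would be central holds: this is a central transition state.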